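`Clc1cccc([CH2:9][C:8][Cl:6])c1`

I start with what is on the page. C8 carries a chlorine, and its only other bond goes to C9. C9 holds two hydrogens and a benzene ring, and that ring has a second chlorine in the meta position. The reaction as drawn is `Clc1cccc([CH2:9][C:8][Cl:6])c1>>Clc1cccc(/[CH:9]=[CH:8]\[Cl:6])c1`. H9 moves from C9 to C8, so H9-C8 forms, H9-C9 breaks, and C9-C8 rises to a double bond. The step drawn here, read from left to right, is a 1,2-shift of hydrogen in a singlet carbene.

Nothing on the page tells me how high the hill is for that hydrogen. There is a second question behind that one: if somebody hands me a single barrier, what kind of number is it? How far does it move when I change the kind of energy, swap the method on the same geometries, or put a solvent around the molecule?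

What follows is electronic energy at ωB97M-V/def2-TZVP on geometries from B3LYP-D3(BJ)/def2-SVP in the gas phase wherever nothing else is named, with each barrier counted from the reactant at its lowest located minimum. On that basis the hydrogen shift faces a 10.4 kcal/mol barrier in electronic energy above the reactant at its lowest located minimum at ωB97M-V/def2-TZVP//B3LYP-D3(BJ)/def2-SVP in the gas phase.

Now the corrections, one at a time. With zero-point energy included, the step has an 8.8 kcal/mol barrier in electronic energy with zero-point energy above the reactant at its lowest located minimum at ωB97M-V/def2-TZVP//B3LYP-D3(BJ)/def2-SVP in the gas phase. Moving on to enthalpy, the figure is an 8.5 kcal/mol barrier in enthalpy above the reactant at its lowest located minimum at ωB97M-V/def2-TZVP//B3LYP-D3(BJ)/def2-SVP in the gas phase. The next figure is the one that goes into a rate expression, the difference between the saddle point and the reactant once temperature and pressure are taken into account. For this step the calculation arrives at a 9.5 kcal/mol barrier in free energy (harmonic, 1 atm) above the reactant at its lowest located minimum at ωB97M-V/def2-TZVP//B3LYP-D3(BJ)/def2-SVP in the gas phase. A change of standard state gives a 9.5 kcal/mol barrier in free energy (harmonic, 1 M) above the reactant at its lowest located minimum at ωB97M-V/def2-TZVP//B3LYP-D3(BJ)/def2-SVP in the gas phase. Handling the low modes differently gives a 9.2 kcal/mol barrier in free energy (low modes after Grimme, 1 atm) above the reactant at its lowest located minimum at ωB97M-V/def2-TZVP//B3LYP-D3(BJ)/def2-SVP in the gas phase. With that treatment at the other standard state, the step has a 9.2 kcal/mol barrier in free energy (low modes after Grimme, 1 M) above the reactant at its lowest located minimum at ωB97M-V/def2-TZVP//B3LYP-D3(BJ)/def2-SVP in the gas phase.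

Next I keep the geometries and swap the method. With the saddle point and the minima on both sides kept as optimised at B3LYP-D3(BJ)/def2-SVP, the barrier in electronic energy above the reactant at its lowest located minimum in the gas phase comes to 9.9 kcal/mol at B3LYP-D3(BJ)/def2-SVP, 9.3 kcal/mol at M06-2X/6-311+G(d,p), 9.1 kcal/mol at PBE0-D3(BJ)/def2-TZVP, 9.8 kcal/mol at ωB97X-D/def2-SVP and 10.4 kcal/mol at ωB97M-V/def2-TZVP. Checked against the method that made the geometries, going from B3LYP-D3(BJ)/def2-SVP to M06-2X/6-311+G(d,p)//B3LYP-D3(BJ)/def2-SVP, in electronic energy in the gas phase, moves the barrier, counted from the reactant at its lowest located minimum, by 0.6 kcal/mol, which counts as about the same. Next, going from B3LYP-D3(BJ)/def2-SVP to PBE0-D3(BJ)/def2-TZVP//B3LYP-D3(BJ)/def2-SVP, in electronic energy in the gas phase, moves the barrier, counted from the reactant at its lowest located minimum, by 0.8 kcal/mol, which counts as about the same. Also, going from B3LYP-D3(BJ)/def2-SVP to ωB97X-D/def2-SVP//B3LYP-D3(BJ)/def2-SVP, in electronic energy in the gas phase, moves the barrier, counted from the reactant at its lowest located minimum, by 0.1 kcal/mol, which counts as about the same.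

What does a continuum solvent do to the climb? Going from the gas phase to a conductor-like polarizable continuum model of acetonitrile at B3LYP-D3(BJ)/def2-SVP, in electronic energy, moves the barrier, counted from the reactant at its lowest located minimum, by 1.0 kcal/mol, which counts as about the same. Going from the gas phase to the SMD (solvation model based on density) continuum model of acetonitrile at B3LYP-D3(BJ)/def2-SVP, in electronic energy, lowers the barrier, counted from the reactant at its lowest located minimum, by 1.8 kcal/mol. And with a second solvent? Going from the gas phase to a conductor-like polarizable continuum model of toluene at B3LYP-D3(BJ)/def2-SVP, in electronic energy, moves the barrier, counted from the reactant at its lowest located minimum, by 0.5 kcal/mol, which counts as about the same. Going from the gas phase to the SMD (solvation model based on density) continuum model of toluene at B3LYP-D3(BJ)/def2-SVP, in electronic energy, lowers the barrier, counted from the reactant at its lowest located minimum, by 1.1 kcal/mol.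

Where does the step end up? The path has a reaction energy in electronic energy between the minima at the two ends of the path at B3LYP-D3(BJ)/def2-SVP in the gas phase that comes to -64.2 kcal/mol. The step has a reaction energy in electronic energy between the minima at the two ends of the path at ωB97M-V/def2-TZVP//B3LYP-D3(BJ)/def2-SVP in the gas phase that comes to -59.0 kcal/mol.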